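In `CC[C:5]#[N+:8][CH2-:6]` an ethyl group sits on C5, and C5 is joined by a triple bond to N8, the atom with the formal positive charge. N8 also bears C6, a methylene end with the formal negative charge. In `c1ccc([C:1]#[CH:2])nc1` the triple bond lies between C1 and C2: C1 carries a pyridine ring, attached through the ring carbon next to the ring nitrogen, and C2 carries one hydrogen. The chain C5, N8, C6 offers two ends to the two alkyne carbons, and the drawn structures allow two pairings. One is `CC[C:5]#[N+:8][CH2-:6].c1ccc([C:1]#[CH:2])nc1>>CC[C:5]1=[N:8][CH2:6][C:1](c2ccccn2)=[CH:2]1`, the substituted carbon at unsubstituted carbon path: C5-C2 forms and C6-C1 forms, joining the ethyl-bearing carbon to the carbon that carries only hydrogen. The other is `CC[C:5]#[N+:8][CH2-:6].c1ccc([C:1]#[CH:2])nc1>>CC[C:5]1=[N:8][CH2:6][CH:2]=[C:1]1c1ccccn1`, the substituted carbon at substituted carbon path: C5-C1 forms and C6-C2 forms, joining the ethyl-bearing carbon to the carbon that carries the pyridine ring. Every atom of both starting molecules stands in each product, and no bond is drawn as broken. Both products, `CC[C:5]1=[N:8][CH2:6][C:1](c2ccccn2)=[CH:2]1` and `CC[C:5]1=[N:8][CH2:6][CH:2]=[C:1]1c1ccccn1`, hold a five-membered ring with one nitrogen atom in it. In each, C1 and C2 share a double bond, as do C5 and N8. The two products differ in the place of the pyridine ring: in the product of the substituted carbon at unsubstituted carbon path it stands on the ring carbon next to the methylene group C6, and in the other it stands on the ring carbon next to C5.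

Two bonds have to form on each path. How far has each of them come at its transition state? How high is each barrier? How evenly do the two new bonds share the work, and how do the two products compare in energy?

Progress along a forming bond is read from its bond order, and by bond order is meant the Wiberg bond order in the IAO basis, at B3LYP-D3(BJ)/def2-SVP. Take the pairing that joins the ethyl-bearing carbon to the hydrogen-bearing carbon: C5-C2 has made 21% of its change in bond order at the transition state of the substituted carbon at unsubstituted carbon path, and C6-C1 has made 13% of its change in bond order. Now the pairing that joins the ethyl-bearing carbon to the pyridine-bearing carbon: C5-C1 has made 15% of its change in bond order at the transition state of the substituted carbon at substituted carbon path, and C6-C2 has made 19% of its change in bond order. Where do these saddle points stand on their paths? The transition state is early in both paths.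

Height is the next question for both paths, and what follows is electronic energy at ωB97M-V/def2-TZVP on geometries from B3LYP-D3(BJ)/def2-SVP in the gas phase, with each barrier counted from the separated molecules, wherever nothing else is named. Side by side, the barrier in electronic energy above the separated molecules at ωB97M-V/def2-TZVP//B3LYP-D3(BJ)/def2-SVP in the gas phase on the substituted carbon at unsubstituted carbon path, 5.4 kcal/mol, and that on the substituted carbon at substituted carbon path, 4.6 kcal/mol, are about the same. Expressed as a gap, the barrier in electronic energy above the separated molecules at ωB97M-V/def2-TZVP//B3LYP-D3(BJ)/def2-SVP in the gas phase of the substituted carbon at substituted carbon path and that of the substituted carbon at unsubstituted carbon path lie 0.8 kcal/mol apart, which counts as about the same. The substituted carbon at substituted carbon path and the substituted carbon at unsubstituted carbon path lie too close to name a winner.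

What sets the two transition states apart? One question is how far the pair of new bonds has come: the mean share of their change in bond order that the two forming bonds have made at the transition state of the substituted carbon at unsubstituted carbon path, 17%, and that at the transition state of the substituted carbon at substituted carbon path, 17%, are about the same. How evenly are the two new bonds formed at each saddle point? The synchronicity at the transition state of the substituted carbon at substituted carbon path, 0.88, is larger than that at the transition state of the substituted carbon at unsubstituted carbon path, 0.78. Then the two ring products: the reaction energy in electronic energy between the separate, relaxed molecules of the two sides at ωB97M-V/def2-TZVP//B3LYP-D3(BJ)/def2-SVP in the gas phase on the substituted carbon at unsubstituted carbon path, -100.7 kcal/mol, is lower than that on the substituted carbon at substituted carbon path, -98.9 kcal/mol. A second pair of barriers stands beside the ones above: the barrier in electronic energy above the separated molecules at B3LYP-D3(BJ)/def2-SVP in the gas phase on the substituted carbon at unsubstituted carbon path, 1.7 kcal/mol, and that on the substituted carbon at substituted carbon path, 1.6 kcal/mol, are about the same.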